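Exam question: how high is the barrier of the step below, and which numbers can carry that name?

The step as drawn is `C1(CC[N:1](CC1)Cc1c(-c2ccc(cc2)F)[n+]([O-])on1)C.[CH2:3](C=C)[Br:6]>>C=C[CH2:3][N@+:1]1(Cc2no[n+]([O-])c2-c2ccc(F)cc2)CC[C@@H](C)CC1.[Br-:6]`. In the substrate a saturated six-membered ring bears a methyl group, and a five-membered ring of two carbons, two nitrogens and one oxygen bears a fluorophenyl group on one carbon and an oxide on one nitrogen. N1 belongs to the saturated ring, and its third carbon neighbour is a methylene group joined to the five-membered ring. C3 carries Br6 and a vinyl group. N1-C3 forms and C3-Br6 breaks. In the product N1 has four carbon neighbours and a positive formal charge, and Br6 stands as bromide. The step is a displacement of halide from an alkyl halide by a tertiary amine.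

How high is the saddle point, in which kind of energy, and counted from where? In this answer, barriers count from the separate molecules, as gas-phase electronic energy, unless noted. Both energies and geometries were obtained with a neural network potential, OrbMol v2. For this step the calculation yields a barrier that comes to 22.3 kcal/mol above the separate molecules, in electronic energy. The barrier rests on a single starting conformer.

What happens when the bare electronic energy gives way to free energy? The treatment of low modes after Grimme places the entropy of each vibration between that of a harmonic oscillator and that of a free rotor, closer to the rotor the softer the vibration, while zero-point energy and enthalpy stay harmonic. Free energy (low modes after Grimme, 298 K, 1 atm) instead of electronic energy raises the barrier counted from the separated molecules by 15.0 kcal/mol. The step then has a barrier that comes to 37.3 kcal/mol above the separated molecules, in free energy.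

Which zero is the count taken from? Two partners offer two: the isolated molecules and the pair that they form. From the complex of both partners the electronic barrier is 6.8 kcal/mol higher than from the separate molecules. The second zero gives a barrier that comes to 29.1 kcal/mol above the partners' complex, in electronic energy. Beside it stands a barrier that comes to 30.3 kcal/mol above the partners' complex, in free energy. The potential was trained to match ωB97M-V with def2-TZVPD.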